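`C/[CH:7]=[CH:9]\OC(F)(F)F.C1CC1[C:10](=[O:3])[O:2][OH:6]>>C[C@H:7]1[C@@H:9](OC(F)(F)F)[O:6]1.C1CC1[C:10]([OH:3])=[O:2]`

`C/[CH:7]=[CH:9]\CC#N.C1CC1[C:10](=[O:3])[O:2][OH:6]>>C[C@H:7]1[C@@H:9](CC#N)[O:6]1.C1CC1[C:10]([OH:3])=[O:2]`

As drawn, from left to right, either reaction is an epoxidation of an alkene by a peracid (the Prilezhaev reaction).

Same in both reactions: the peracid and the core of the alkene. The peracid is a cyclopropane ring carrying C10; C10 has a double bond to O3 and a single bond to O2, O2 is joined to O6, and O6 carries H6. The alkene has its double bond between C7 and C9, with a methyl group on C7, one hydrogen on each of the two carbons, and the two substituents cis as drawn. O6 goes over to the alkene: C7-O6 and C9-O6 form, closing a three-membered ring of C7, C9 and O6, and C7-C9 drops to a single bond. O6-O2 breaks, and O6-H6 breaks as well. H6 ends up on O3, where H6-O3 forms; C10-O3 drops to a single bond, and O2-C10 rises to a double bond. The one thing changed is the group on C9, and C9 is itself a reacting atom: it gains the bond to O6. In the trifluoromethoxy member, an oxygen sits on C9 and leads to a carbon with three fluorines; in the cyanomethyl member, a methylene sits on C9 and carries a cyano group. Each reaction gives an epoxide with the methyl group on C7 and the varied group on C9, along with cyclopropanecarboxylic acid.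

For either member a barrier is the height above the separated molecules; a gap is called only where it is larger than 1.0 kcal/mol; the energies in both media rest on the geometries optimised in the gas phase; every barrier below is an electronic energy at B3LYP-D3(BJ)/def2-SVP. The trifluoromethoxy member comes to a barrier of 12.6 kcal/mol in the gas phase, the cyanomethyl member to one of 11.5 kcal/mol; the cyanomethyl member's is the lower by 1.1 kcal/mol. In a conductor-like polarizable continuum model of acetonitrile, the trifluoromethoxy member has a barrier of 10.1 kcal/mol and the cyanomethyl member one of 9.9 kcal/mol, a gap of 0.2 kcal/mol: too close to call. The change from the gas phase to the conductor-like model of acetonitrile moves the trifluoromethoxy member's barrier by -2.5 kcal/mol and the cyanomethyl member's by -1.6 kcal/mol; the gap, the cyanomethyl member's barrier less the trifluoromethoxy member's, goes from -1.1 kcal/mol to -0.2 kcal/mol: a move of 0.9 kcal/mol. With 539 pairs of 397 reactions of this class counted, the same change of medium moves a barrier by 1.7 kcal/mol in the median and a pair's gap by 0.5 kcal/mol, sizes without sign; eight of ten gaps move by 1.3 kcal/mol or less; among the 380 pairs with a called gap in the gas phase the order is the same in the conductor-like model of acetonitrile for 320, the other way round for 3 and too close to call for 57; the count holds this pair too. Should a further pair of this class come up, the gap in the gas phase carries over to the conductor-like model of acetonitrile as it is, within 1.3 kcal/mol in eight cases of ten; against a gap's 0.5 kcal/mol, a barrier's own median move is 1.7 kcal/mol: twice as much or more; how true the continuum model is lies outside these numbers. With 0.9 kcal/mol, the move of this pair's gap lies within the 1.3 kcal/mol that eight of ten keep; the order of the two is called in the gas phase and too close to call in the conductor-like model of acetonitrile.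

How often such an estimate holds was counted on some computed cases of the class; for further cases it may hold less often.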